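The forecaster thought of polarity the moment the two structures went up on the board. Here they are, with the product beside them: `[CH:8]#[N+:5][NH-:2].CC(=O)N[C:3](C)=[CH2:7]>>CC(=O)N[C@:3]1(C)[NH:2][N:5]=[CH:8][CH2:7]1`. The step drawn here, read from left to right, is a 1,3-dipolar cycloaddition of a nitrile imine to an alkene. Partner A is `[CH:8]#[N+:5][NH-:2]`, which bears N2, N5 and C8, and partner B is `[CH2:7]=[C:3](C)NC(C)=O`, which bears C3 and C7.

Let us read the drawing slowly. In partner A the terminal carbon C8 carries a hydrogen and is triple-bonded to N5, which bears the formal plus charge. N5 is singly bonded to N2, which bears a hydrogen and the formal minus charge. In partner B, C3 carries a methyl group and the acetamido nitrogen, and it is double-bonded to the methylene end C7. On the right of the arrow we see a ring of five atoms: C3 is joined to N2, N2 to N5, N5 to C8, C8 to C7, and C7 back to C3. Two bonds form, C8-C7 and N2-C3. C7-C3 drops to a single bond. C8-N5 is drawn triple on the left and double on the right.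

Now we follow the forecaster, who had only this drawing to go on. The forecaster reasoned that the acetamido nitrogen would push density onto C7. It reasoned that C8 would be the electrophilic end of the dipole and N2 the nucleophilic end. The forecaster expected the charge-transfer interaction to be strongest between C8 and C7. C3 would become a quaternary center carrying the methyl and acetamido groups, and N2-C3 should stay long at the saddle point for that reason. The forecaster guessed a length for each of the two forming bonds, with C8-C7 the shorter. The forecaster judged the dipole to be highly reactive and partner B to be an activated alkene. From that pairing it reasoned out a figure for the barrier above the complex of the two partners. The forecaster expected the ring closure to release a great deal of energy. The forecaster concluded that the saddle point should stand early on the path, with both new bonds still long.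

Now we go to the calculation. We take the height of the climb first, then the distances, and then how far the bonds have come. Unless something else is named, an energy here is an electronic energy at ωB97M-V/def2-TZVP on geometries from B3LYP-D3(BJ)/def2-SVP in the gas phase and a barrier is counted from the complex of the two partners. Over the whole path we have a reaction energy of -58.2 kcal/mol between the minima at the two ends of the path, in electronic energy at ωB97M-V/def2-TZVP//B3LYP-D3(BJ)/def2-SVP in the gas phase. The path has a single stage, and its saddle point has a single imaginary frequency of 360i cm-1.

How high does that saddle point stand? On the geometries optimised at B3LYP-D3(BJ)/def2-SVP, the saddle point's and those of the minima on both sides, the barrier in electronic energy above the complex of the two partners in the gas phase comes to 12.3 kcal/mol at B3LYP-D3(BJ)/def2-SVP, 10.7 kcal/mol at B3LYP-D3(BJ)/6-31G(d), 14.3 kcal/mol at M06-2X/6-31G(d), 14.4 kcal/mol at ωB97X-D/6-311+G(d,p) and 14.6 kcal/mol at ωB97M-V/def2-TZVP. The blind forecast of 9.0 kcal/mol for the barrier in electronic energy above the complex of the two partners at ωB97M-V/def2-TZVP//B3LYP-D3(BJ)/def2-SVP in the gas phase was 5.6 kcal/mol too low.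

Let us stay at the saddle point and put the distances on the board, beginning with the carbon-carbon contact. The optimised structure has a C8-C7 distance of 2.14 Å at the transition state. The forecast of 2.20 Å for C8-C7 was 0.06 Å too long, which counts as a hit. The same structure has an N2-C3 distance of 2.71 Å. The forecast of 2.55 Å for N2-C3 was 0.16 Å too short. For scale, we can write beside these a C8-C7 distance of 1.51 Å at the product end of the path and an N2-C3 distance of 1.48 Å. In the imaginary mode we watch the two contacts stretch: C8-C7 makes up 84% of the stretching of the two forming bonds in the imaginary mode, and N2-C3 makes up 16% of the stretching of the two forming bonds in the imaginary mode.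

Which pair of frontier orbitals stands closest? Partner A has the HOMO of partner A at -6.5 eV at B3LYP-D3(BJ)/def2-SVP and the LUMO of partner A at -0.7 eV at B3LYP-D3(BJ)/def2-SVP. Partner B has the HOMO of partner B at -6.1 eV at B3LYP-D3(BJ)/def2-SVP and the LUMO of partner B at -0.1 eV at B3LYP-D3(BJ)/def2-SVP. The gap from the HOMO of partner B to the LUMO of partner A at B3LYP-D3(BJ)/def2-SVP, 5.4 eV, is smaller than the gap from the HOMO of partner A to the LUMO of partner B at B3LYP-D3(BJ)/def2-SVP, 6.4 eV.

Next we need a definition on the board. The bond orders are of Wiberg's kind, in the IAO basis and the charges are IAO charges, at B3LYP-D3(BJ)/def2-SVP. At the saddle point, partner B has given up 0.11 e of charge at the transition state, and partner A has taken up 0.11 e of charge at the transition state.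

How far have the bonds come? The two forming bonds show C8-C7 with a bond order of 0.33 at the transition state and N2-C3 with a bond order of 0.12. Around the rest of the ring we find C8-N5 with a bond order of 2.03, C7-C3 with a bond order of 1.56 and N5-N2 with a bond order of 1.47. Put as progress, C8-C7 stands at 32% of its change in bond order, and N2-C3 stands at 13% of its change in bond order. On average the two forming bonds stand at 22% of their change in bond order. The same structure has a synchronicity of 0.58 at the transition state. The blind forecast that the transition state would be early holds: this is an early transition state.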